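`O=c1o[cH:8][cH:7][cH:4][c:5]1Cl.FC(F)[C:9]#[CH:6]`

C5-C9 and C8-C6: those are the bonds you have to make in `O=c1o[cH:8][cH:7][cH:4][c:5]1Cl.FC(F)[C:9]#[CH:6]>>O=C1O[C@H:8]2[CH:7]=[CH:4][C@:5]1(Cl)[C:9](C(F)F)=[CH:6]2`. As drawn, from left to right, this step is a Diels-Alder reaction of a 2-pyrone with an alkyne. What stands on the left? The pyrone is a six-membered ring of five carbons and one oxygen, with a carbonyl group on the carbon between that oxygen and C5. Its partner is an alkyne, with C9 triple-bonded to C6. And what stands on the right? The product is a bicyclic lactone: C5 and C8 are its bridgeheads, and three bridges join them, namely C4 and C7, C9 and C6, and the ester group. Which bonds have to break? None does, as drawn; the other changes are changes of bond order. C5-C4 drops to a single bond, C7-C8 drops to a single bond, and C4-C7 rises to a double bond. C9-C6 drops to a double bond. What sits at the reacting atoms? C5 carries a chlorine and the carbonyl carbon, C8 carries the ring oxygen and a hydrogen, C9 carries a difluoromethyl group, and C6 carries a hydrogen. In the product, you will see C5 and C8 drawn as stereocentres. Reaction energies are differences between the separate, relaxed molecules of the two sides; all energies are electronic energies in the gas phase; the geometries come from B3LYP-D3(BJ)/def2-SVP and stay the same at both levels. This step's reaction energy is -40.1 kcal/mol at B3LYP-D3(BJ)/def2-SVP and -41.8 kcal/mol at ωB97M-V/def2-TZVP: the reaction energy shifts by -1.7 kcal/mol. For this class (389 counted steps), the shift has its median at -2.1 kcal/mol; -3.2 kcal/mol to -1.2 kcal/mol holds eight of ten; among those counted, this step lies inside that span. Given a further step of the class, its reaction energy at B3LYP-D3(BJ)/def2-SVP less 2.1 kcal/mol stands for the one at ωB97M-V/def2-TZVP, with a margin of 1.1 kcal/mol (how far the span above reaches from its median); the margin is on the shift between the two levels alone, not on how accurate either level is. For this step the rule yields -40.1 kcal/mol less 2.1 kcal/mol, that is -42.2 kcal/mol; the calculation at ωB97M-V/def2-TZVP has -41.8 kcal/mol, 0.4 kcal/mol away, inside the margin.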